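How do the two ways of joining `CC=[N+]=[N-]` and `CC#CC(F)(F)F` into a ring compare?

Good question, and the drawings already tell us plenty, so start there. Label the diazo compound as `C[CH:8]=[N+:5]=[N-:4]`: C8 carries a methyl group and a hydrogen, it is double-bonded to N5, and N5 is double-bonded to the terminal nitrogen N4. N5 bears the formal plus charge and N4 the formal minus. Label the alkyne as `C[C:1]#[C:3]C(F)(F)F`: C1 bears a methyl group, C3 bears the trifluoromethyl group, and a triple bond joins them.

Each end of the diazo compound can go to either alkyne carbon, so two rings are possible, and each has five atoms. Path 2 is drawn as `C[CH:8]=[N+:5]=[N-:4].C[C:1]#[C:3]C(F)(F)F>>C[C@@H:8]1[N:5]=[N:4][C:1](C)=[C:3]1C(F)(F)F`. Its new bonds are C8-C3 and N4-C1. Path 1 is drawn as `C[CH:8]=[N+:5]=[N-:4].C[C:1]#[C:3]C(F)(F)F>>C[C@H:8]1[N:5]=[N:4][C:3](C(F)(F)F)=[C:1]1C`. Its new bonds are C8-C1 and N4-C3. On both paths C8-N5 drops to a single bond, and the C1-C3 triple bond becomes a double bond.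

Now think about what a forecaster would expect from these structures. The forecaster reasoned that C8 would be the nucleophilic end of the diazo compound. It thought that the methyl group on C8 would raise the electron density there. The forecaster argued that the trifluoromethyl group on C3 would leave the larger accepting coefficient on C1. It expected C8 to bond to C1 and expected N4 to close onto C3. The forecaster also reasoned that the methyl on C8 would pay a price in approaching the carbon bearing the trifluoromethyl group on path 2. The forecaster expected that path 1 would have the lower barrier, and it guessed how wide the gap would be.

Now the energies. The setting, unless another is named: electronic energy, ωB97M-V/def2-TZVP//B3LYP-D3(BJ)/def2-SVP, the gas phase, with a barrier measured from the separated molecules. The blind forecast that path 1 would have the lower barrier does not hold: the barrier in electronic energy above the separated molecules at ωB97M-V/def2-TZVP//B3LYP-D3(BJ)/def2-SVP in the gas phase on path 2, 9.7 kcal/mol, is lower than that on path 1, 12.4 kcal/mol. On the size of the gap, the blind forecast of 2.5 kcal/mol for the gap by which path 1 would lie below the other, both barriers taken in electronic energy above the separated molecules at ωB97M-V/def2-TZVP//B3LYP-D3(BJ)/def2-SVP in the gas phase, came out 5.2 kcal/mol too large.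

Path 2 is favoured over path 1, of the paths computed. In the calculation, the barrier in electronic energy above the separated molecules at ωB97M-V/def2-TZVP//B3LYP-D3(BJ)/def2-SVP in the gas phase of path 2 lies 2.7 kcal/mol below that of path 1.

What do the saddle points look like? At each transition state the reacting atoms form a ring of five atoms: C8, N5, N4, C1 and C3. Bond orders are Wiberg bond orders in the IAO basis, at B3LYP-D3(BJ)/def2-SVP. Along the reaction coordinate, the transition state is early in both paths. Path 2 shows 2.28 Å for C8-C3 and 2.36 Å for N4-C1 at the transition state of path 2. Path 1 shows 2.29 Å for C8-C1 and 2.33 Å for N4-C3 at the transition state of path 1. Turning to the two forming bonds, the two paths are about the same in the mean share of their change in bond order that the two forming bonds have made and the synchronicity, all at the transition state.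

What about the two products? Here the calculation compares the rings themselves: the reaction energy in electronic energy between the separate, relaxed molecules of the two sides at ωB97M-V/def2-TZVP//B3LYP-D3(BJ)/def2-SVP in the gas phase on path 2, -62.4 kcal/mol, is lower than that on path 1, -60.2 kcal/mol.

Now a second pair of barriers, from the method that gave the geometries: the barrier in electronic energy above the separated molecules at B3LYP-D3(BJ)/def2-SVP in the gas phase on path 1, 9.8 kcal/mol, is higher than that on path 2, 6.1 kcal/mol.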